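What lay before the forecaster was this reaction: `COC(=O)C[C:4](=[CH2:3])[CH2:6][N+:8](C)(C)[O-:1]>>COC(=O)C[C:4]([CH2:3][O:1][N:8](C)C)=[CH2:6]`. As drawn, from left to right, this step is a [2,3]-Meisenheimer rearrangement of an allylic amine oxide. The forecaster reasoned that the oxide oxygen O1 should attack the terminal alkene carbon C3 while C6-N8 would be released.

What can anyone read off the drawing? On the left, N8 bears two methyl groups, O1 and C6, with a formal plus charge on N8 and a formal minus charge on O1. C6 is joined to C4, and C4 carries a double bond to C3. On the right, O1 sits between C3 and N8, and N8 is neutral and keeps its two methyl groups. So C3-O1 forms and C6-N8 breaks, while C3-C4 drops to a single bond and C4-C6 rises to a double bond. The ester group stands on a methylene group attached to C4.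

The forecaster pictured a cyclic transition state with the forming and the breaking bond both partly present. The forecaster reasoned that the ester group should shift the barrier only weakly. The forecaster assumed the step to be accessible at moderate temperatures, and it inferred its barrier from that. It reasoned that the cyclic shift of bonds should keep both partial bonds of similar length. It expected C3-O1 to be the longer of the two. The forecaster concluded that the transition state would be central.

What has to be known to test all this? A claim about a transition state needs the distances, then the amount of bond present at those distances, and only then the energy. Take the bond that breaks: how long is it at the start, and how long at the saddle point? The optimised structures give C6-N8 at 1.55 Å at the reactant end of the path and C6-N8 at 2.17 Å at the transition state. The forecast of 2.05 Å for C6-N8 came out 0.12 Å too short, which counts as a hit.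

And the bond that forms? The calculation has C3-O1 at 1.43 Å at the product end of the path and C3-O1 at 2.18 Å at the transition state. The forecast of 2.15 Å for C3-O1 came out 0.03 Å too short, which counts as a hit.

A distance says where the atoms stand, and it leaves open how much bond is present there. How much is? By bond order is meant the Wiberg bond order in the IAO basis, by charge the IAO charge, at B3LYP-D3(BJ)/def2-SVP. The optimised saddle point carries a C3-O1 bond order of 0.31 at the transition state beside a C6-N8 bond order of 0.35. In the carbon frame, the same structure has a C4-C6 bond order of 1.39 and a C3-C4 bond order of 1.51. Bond orders mean little without their end values, so the share of the change is the next thing to ask for. C3-O1 stands at 32% of its change in bond order, and C6-N8 stands at 60% of its change in bond order. The two forming and breaking bonds have made 46% of their change in bond order on average, with a synchronicity of 0.70 at the transition state. The blind forecast that the transition state would be central holds: the saddle point is central.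

In what sequence do the bonds change? Along the path C6-N8 changes before C3-O1, and along the path the bonds change in one stage.

The drawing puts a formal charge on N8 and on O1. How do the computed charges on these atoms move? For O1 the path runs from -0.71 e on O1 at the reactant end of the path to -0.47 e on O1 at the transition state. For N8 it runs from 0.28 e on N8 at the reactant end of the path to 0.16 e on N8 at the transition state. And the two carbon ends? C3 goes from -0.28 e on C3 at the reactant end of the path to -0.19 e on C3 at the transition state, and C6 goes from -0.15 e on C6 at the reactant end of the path to -0.26 e on C6 at the transition state.

The last thing to settle is the energy: how far apart do the two ends lie, and how high is the pass between them? One convention comes ahead of those answers: unless the sentence names something else, read every energy as free energy (low modes after Grimme, 1 atm) at B3LYP-D3(BJ)/def2-TZVP on geometries from B3LYP-D3(BJ)/def2-SVP in the gas phase and every barrier as measured from the minimum at the reactant end of the path. Between reactant and product the calculation has a -16.5 kcal/mol reaction energy between the minima at the two ends of the path, in free energy (low modes after Grimme, 1 atm) at B3LYP-D3(BJ)/def2-TZVP//B3LYP-D3(BJ)/def2-SVP in the gas phase. The step itself has a barrier that comes to 10.2 kcal/mol above the minimum at the reactant end of the path, in free energy (low modes after Grimme, 1 atm) at B3LYP-D3(BJ)/def2-TZVP//B3LYP-D3(BJ)/def2-SVP in the gas phase. The blind forecast of 22.0 kcal/mol for the barrier in free energy (low modes after Grimme, 1 atm) above the minimum at the reactant end of the path at B3LYP-D3(BJ)/def2-TZVP//B3LYP-D3(BJ)/def2-SVP in the gas phase came out 11.8 kcal/mol too high. On the same geometries the more reliable ωB97M-V/def2-TZVP puts this step's barrier about 8 kcal/mol higher than B3LYP-D3(BJ)/def2-TZVP does.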